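Begin with what the drawings show. In `O[CH:8]=[O:9]` the carbon C8 carries a hydrogen, a hydroxyl group and the doubly bonded oxygen O9. In `C=[CH:6][NH:1]C` the nitrogen N1 carries a hydrogen and a methyl group and is bonded to C6, the inner carbon of a vinyl group. The product `C=[CH:6][O:9][CH:8](O)[NH:1]C` has the vinyl group on O9 and the nitrogen on C8.

What has to change for that? N1-C8 forms and C6-O9 forms. N1-C6 breaks. C8-O9 drops to a single bond. The hydroxyl group stays on C8, the methyl group stays on N1, and the vinyl double bond is drawn the same on both sides. At the saddle point the reacting atoms N1, C8, O9 and C6 form a ring of four atoms.

How high is the barrier of such an exchange? A number means nothing until its convention is fixed, and here energies are given in electronic energy at B3LYP-D3(BJ)/def2-SVP in the gas phase, unless something else is named, and a barrier is counted from the separated molecules. The geometries were optimised at B3LYP-D3(BJ)/def2-SVP. For this step the calculation finds a barrier in electronic energy above the separated molecules at B3LYP-D3(BJ)/def2-SVP in the gas phase that comes to 58.6 kcal/mol.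

What does the dispersion term contribute to that value? The single point with the term left out yields a barrier in electronic energy above the separated molecules at B3LYP/def2-SVP//B3LYP-D3(BJ)/def2-SVP in the gas phase that comes to 63.3 kcal/mol. Set side by side, at B3LYP-D3(BJ)/def2-SVP, in electronic energy, the D3(BJ) dispersion term lowers the barrier, counted from the separated molecules, by 4.7 kcal/mol.

And what comes out of a single point at the remaining level, whose name differs in both parts? The result is a barrier in electronic energy above the separated molecules at M06-2X/def2-TZVP//B3LYP-D3(BJ)/def2-SVP in the gas phase that comes to 58.3 kcal/mol. How large is the distance to the geometry's own level? In electronic energy in the gas phase, the change from B3LYP-D3(BJ)/def2-SVP to M06-2X/def2-TZVP//B3LYP-D3(BJ)/def2-SVP moves the barrier, counted from the separated molecules, by 0.3 kcal/mol, which counts as about the same.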